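The tert-butoxycarbonyl member is drawn as `[CH2:8]=[O+:5][O-:4].CC(C)(C)OC(=O)[CH:3]=[CH2:7]>>CC(C)(C)OC(=O)[C@H:3]1[O:4][O:5][CH2:8][CH2:7]1`, and the cyclopropyl member as `[CH2:8]=[O+:5][O-:4].C1CC1[CH:3]=[CH2:7]>>C1CC1[C@H:3]1[O:4][O:5][CH2:8][CH2:7]1`. The pair shown is made of two reactions of a single class: from left to right as drawn, a 1,3-dipolar cycloaddition of a carbonyl oxide to an alkene each time. In both reactions the left-hand side holds the same carbonyl oxide, `[CH2:8]=[O+:5][O-:4]`: a methylene carbon, C8, is bonded to O5, which carries the formal positive charge and is bonded in turn to O4, which carries the formal negative charge. Beside it stands an alkene whose double bond joins the methylene carbon C7 to C3, and C3 bears one hydrogen and the group that varies. The right-hand side of each reaction holds one molecule with no formal charges and a five-membered ring of three carbons and two adjacent oxygens. The ring runs through C3, O4, O5, C8 and C7. The new bonds are C8-C7 and O4-C3. C8-O5 drops to a single bond, and C7-C3 drops to a single bond. The one group changed is the substituent on C3: a tert-butoxycarbonyl group in the tert-butoxycarbonyl member and a cyclopropyl group in the cyclopropyl member. On each side it sits directly on C3, an atom whose bonds change. The atom it binds through is the ester carbonyl carbon in the tert-butoxycarbonyl member and a ring carbon in the cyclopropyl member. Lower means further towards the negative; at 1.0 kcal/mol or less apart, two reaction energies are too close to call; for both members the reaction energy is taken between the separate, relaxed molecules of the two sides, right-hand side less left-hand side; the structures of reactants and products were optimised once, at B3LYP-D3(BJ)/def2-SVP, and both levels use them; the reaction energies compared are electronic ones, for the gas phase. For the reaction energy at M06-2X/def2-TZVP the calculation returns -69.1 kcal/mol for the tert-butoxycarbonyl member and -72.0 kcal/mol for the cyclopropyl member; the cyclopropyl member's reaction energy is the lower of the two, by 2.9 kcal/mol. At ωB97M-V/def2-TZVP, -69.1 kcal/mol is computed as the reaction energy of the tert-butoxycarbonyl member, -72.0 kcal/mol as that of the cyclopropyl member; the difference comes to 2.9 kcal/mol, and the lower value belongs to the cyclopropyl member. The difference, the cyclopropyl member's reaction energy less the tert-butoxycarbonyl member's, is itself a reaction energy: that of a formal exchange, the cyclopropyl member's reaction run forwards and the tert-butoxycarbonyl member's run backwards. Putting ωB97M-V/def2-TZVP in place of M06-2X/def2-TZVP shifts the tert-butoxycarbonyl member's reaction energy by 0.0 kcal/mol and the cyclopropyl member's by 0.0 kcal/mol; the difference is -2.9 kcal/mol both times: unchanged to the tenth. For 196 pairs from 175 reactions of the class, signs aside, the median is 0.3 kcal/mol for a reaction energy's shift and 0.3 kcal/mol for a difference's change, and 0.5 kcal/mol bounds the change in eight pairs out of ten; 128 pairs can be ranked at M06-2X/def2-TZVP, and at ωB97M-V/def2-TZVP the ranking is unchanged in 121, reversed in none and lost, as too close, in 7; that count includes this pair. If a further pair from the class is to be judged, take the difference as it stands at M06-2X/def2-TZVP and use that value at ωB97M-V/def2-TZVP: eight pairs out of ten stay within 0.5 kcal/mol; of the 128 ranked pairs the ranking survives in 121; in this class one reaction energy alone shifts no more than a difference changes: 0.3 kcal/mol against 0.3 kcal/mol in the median; whether either level is right in itself, these counts do not say. In this pair the difference is the same to the tenth at both settings, within the rule's 0.5 kcal/mol; at M06-2X/def2-TZVP as at ωB97M-V/def2-TZVP, the lower reaction energy belongs to the cyclopropyl member.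

How often such an estimate holds was counted on some computed cases of the class; for further cases it may hold less often.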